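We begin at the reactant end of the path, and we write the whole step on the board: `C/[N:3]=[CH:9]/[C:5](C1CC1)=[N+:8]=[N-:4]>>C[n:3]1[cH:9][c:5](C2CC2)[n:8][n:4]1`. The step drawn here, read from left to right, is a ring closure of an alpha-diazoimine to a 1,2,3-triazole.

Let us read the left side atom by atom. N3 carries the methyl group and is drawn with a double bond to C9. C9 carries one hydrogen and a single bond to C5. C5 carries the cyclopropyl group, and it is also the carbon of the diazo unit, with N8 in the middle of that unit and N4 at its tip. Formally N8 is positive and N4 is negative, and the right side shows no formal charges. So the chain runs N3, C9, C5, N8, N4, and its two outer atoms are the ones that meet. On the right those same five atoms make a five-membered ring, with the methyl group still on N3, the hydrogen still on C9 and the cyclopropyl group still on C5. One bond forms, N3-N4, and that closes the ring. Around the ring, C9-C5 gains double-bond character, and N3-C9 and C5-N8 each drop to a single bond.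

Now we need our terms for the walk along the path. For the energies, unless something else is named, an energy here is an electronic energy at B3LYP-D3(BJ)/def2-SVP in the gas phase, and a barrier is counted from the minimum at the reactant end of the path. For the bonds, the bond orders are of Wiberg's kind, in the IAO basis.

Where along the stretch does the transition state lie? The transition state comes at 31% of the stretch of the path in which the bonds change. Judged by how far the bond changes have come, the transition state is early. The path has a single stage.

How high is the barrier that N3 and N4 have to pass? The calculation gives a 7.7 kcal/mol barrier in electronic energy above the minimum at the reactant end of the path at B3LYP-D3(BJ)/def2-SVP in the gas phase, and right beside it stands a 9.6 kcal/mol barrier in electronic energy above the minimum at the reactant end of the path at ωB97M-V/def2-TZVP//B3LYP-D3(BJ)/def2-SVP in the gas phase.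

How far apart are N3 and N4 at the middle of the stretch? At 50% of the stretch of the path in which the bonds change the electronic energy at B3LYP-D3(BJ)/def2-SVP in the gas phase is 6.5 kcal/mol above the minimum at the reactant end of the path, with N3-N4 at 2.04 Å (bond order 0.51).

At what place has N3-N4 gone through the middle of its change? N3-N4 is half changed at 62% of the stretch of the path in which the bonds change.

What do we find for N3-N4 further along? At 98% of the stretch of the path in which the bonds change the electronic energy at B3LYP-D3(BJ)/def2-SVP in the gas phase is 16.2 kcal/mol below the minimum at the reactant end of the path, with N3-N4 at 1.42 Å (bond order 1.17). The point at 98% of that stretch is not the path's end: its energy stands 7.6 kcal/mol above the minimum at the product end of the path. For the step as a whole we have a reaction energy of -23.8 kcal/mol in electronic energy between the minima at the two ends of the path at B3LYP-D3(BJ)/def2-SVP in the gas phase.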